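The bonds to be made in `Cl[C:2]([CH:1]=[CH2:8])=[CH2:7].CC[C:9](C)=[S:5]>>CC[C@@:9]1(C)[CH2:7][C:2](Cl)=[CH:1][CH2:8][S:5]1` are C7-C9 and C8-S5. As drawn, from left to right, this step is a hetero-Diels-Alder reaction of a diene with a thiocarbonyl compound. The diene `[CH2:8]=[CH:1][C:2](=[CH2:7])Cl` offers its two ends, C7 and C8, and the thiocarbonyl compound `CC[C:9](C)=[S:5]` offers C9 and S5. No bond has to break outright, yet the drawn double bonds shift: C7-C2, C1-C8 and C9-S5 each drop to a single bond, and C2-C1 rises to a double bond. C2 keeps its chlorine, C9 keeps its ethyl and methyl groups, and the product `CC[C@@:9]1(C)[CH2:7][C:2](Cl)=[CH:1][CH2:8][S:5]1` holds a ring of six atoms: S5, C8, C1, C2, C7 and C9.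

The saddle point of this step and the minima on both sides were optimised at B3LYP-D3(BJ)/def2-SVP in gas phase. At the saddle point the reacting atoms form a ring of six atoms, and its shape is endo, with the ethyl group as the reference group. Every other level named below is a single point on those same geometries. How high is the barrier on these structures, and how far does the number depend on the level? What follows is electronic energy at B3LYP-D3(BJ)/def2-SVP in the gas phase, with each barrier counted from the separated molecules, wherever nothing else is named.

The first single point keeps the functional of the geometry's level and changes the basis set. In electronic energy in the gas phase, the change from B3LYP-D3(BJ)/def2-SVP to B3LYP-D3(BJ)/6-31G(d)//B3LYP-D3(BJ)/def2-SVP moves the barrier, counted from the separated molecules, by 0.2 kcal/mol: the two values count as about the same. The second keeps the basis set of the geometry's level and changes the functional. In electronic energy in the gas phase, the change from B3LYP-D3(BJ)/def2-SVP to PBE0-D3(BJ)/def2-SVP//B3LYP-D3(BJ)/def2-SVP moves the barrier, counted from the separated molecules, by 1.0 kcal/mol: the two values count as about the same. Three levels remain, each differing from the geometry's level in both functional and basis set. For the third single point, in electronic energy in the gas phase, the change from B3LYP-D3(BJ)/def2-SVP to M06-2X/def2-TZVP//B3LYP-D3(BJ)/def2-SVP raises the barrier, counted from the separated molecules, by 6.0 kcal/mol. For the fourth, in electronic energy in the gas phase, the change from B3LYP-D3(BJ)/def2-SVP to ωB97X-D/def2-TZVP//B3LYP-D3(BJ)/def2-SVP raises the barrier, counted from the separated molecules, by 8.5 kcal/mol. For the fifth, in electronic energy in the gas phase, the change from B3LYP-D3(BJ)/def2-SVP to ωB97M-V/def2-TZVP//B3LYP-D3(BJ)/def2-SVP raises the barrier, counted from the separated molecules, by 6.8 kcal/mol.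

What are the barriers themselves, taken in the same order? The geometry's own level gives a barrier of 6.4 kcal/mol at B3LYP-D3(BJ)/def2-SVP in the gas phase, in electronic energy, above the separated molecules. The first single point yields a barrier of 6.6 kcal/mol at B3LYP-D3(BJ)/6-31G(d)//B3LYP-D3(BJ)/def2-SVP in the gas phase, in electronic energy, above the separated molecules. The second comes to a barrier of 5.4 kcal/mol at PBE0-D3(BJ)/def2-SVP//B3LYP-D3(BJ)/def2-SVP in the gas phase, in electronic energy, above the separated molecules. The third stands at a barrier of 12.4 kcal/mol at M06-2X/def2-TZVP//B3LYP-D3(BJ)/def2-SVP in the gas phase, in electronic energy, above the separated molecules. The fourth yields a barrier of 14.9 kcal/mol at ωB97X-D/def2-TZVP//B3LYP-D3(BJ)/def2-SVP in the gas phase, in electronic energy, above the separated molecules. The fifth comes to a barrier of 13.2 kcal/mol at ωB97M-V/def2-TZVP//B3LYP-D3(BJ)/def2-SVP in the gas phase, in electronic energy, above the separated molecules.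

What energy separates the two sides of the step, level by level? The geometry's own level gives a -38.7 kcal/mol reaction energy at B3LYP-D3(BJ)/def2-SVP in the gas phase, in electronic energy, between the separate, relaxed molecules of the two sides. The first single point gives a -38.4 kcal/mol reaction energy at B3LYP-D3(BJ)/6-31G(d)//B3LYP-D3(BJ)/def2-SVP in the gas phase, in electronic energy, between the separate, relaxed molecules of the two sides, and the second gives a -48.3 kcal/mol reaction energy at PBE0-D3(BJ)/def2-SVP//B3LYP-D3(BJ)/def2-SVP in the gas phase, in electronic energy, between the separate, relaxed molecules of the two sides. The third comes to a -39.7 kcal/mol reaction energy at M06-2X/def2-TZVP//B3LYP-D3(BJ)/def2-SVP in the gas phase, in electronic energy, between the separate, relaxed molecules of the two sides, and the fourth to a -39.5 kcal/mol reaction energy at ωB97X-D/def2-TZVP//B3LYP-D3(BJ)/def2-SVP in the gas phase, in electronic energy, between the separate, relaxed molecules of the two sides. The fifth single point ends the series with a -41.2 kcal/mol reaction energy at ωB97M-V/def2-TZVP//B3LYP-D3(BJ)/def2-SVP in the gas phase, in electronic energy, between the separate, relaxed molecules of the two sides.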